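Here is my reaction, `Clc1ccc([C:9]#[N+:1][S-:7])cc1.C[C:8]#[C:2]C(F)F>>C[c:8]1[c:9](-c2ccc(Cl)cc2)[n:1][s:7][c:2]1C(F)F`: how high is the barrier to this ring closure, and how far does that number depend on where the reaction is run?

Let us begin with what the drawing gives you. In `[S-:7][N+:1]#[C:9]c1ccc(Cl)cc1` a para-chlorophenyl group sits on C9. C9 is joined by a triple bond to N1, which bears a formal plus charge, and N1 carries S7, which bears a formal minus charge. This is a nitrile sulfide: a chain of three atoms, C9, N1 and S7, with a carbon at one end and a sulfur at the other. In `C[C:8]#[C:2]C(F)F` the triple bond runs between C8 and C2. C8 carries a methyl group and C2 carries a difluoromethyl group. The two ends of this alkyne therefore bear different groups, and the drawing has to tell us which end meets which.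

Now look at the product, `C[c:8]1[c:9](-c2ccc(Cl)cc2)[n:1][s:7][c:2]1C(F)F`. Walk around its ring and you count five atoms: one sulfur, one nitrogen and three carbons. This ring is an isothiazole. In it C9 is bonded to C8, and S7 is bonded to C2. Two bonds form, then, C9-C8 and S7-C2, and each of them links the two reactants. The methyl group on C8 ends up beside the para-chlorophenyl group on C9, while the difluoromethyl group on C2 ends up beside S7. N1 gains no new neighbour and stays between C9 and S7. The formal charges on N1 and S7 are gone from the drawing of the product. Each atom of both reactants appears in the product, which makes this step an addition. The height we are after belongs to the saddle point that joins the complex of the two partners to this ring.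

Each number in a solvent rests on single points at the gas-phase geometries, in electronic energy at B3LYP-D3(BJ)/def2-SVP, and is set against the gas phase; the barrier is counted from the complex of the two partners; up to 0.5 kcal/mol counts as about the same. For this ring closure the calculation finds a barrier of 18.5 kcal/mol in the gas phase. For acetonitrile, the conductor-like model lowers the barrier by 0.1 kcal/mol; SMD leaves it unchanged to the tenth of a kcal/mol: both count as about the same as in the gas phase. For toluene, the conductor-like model lowers the barrier by 0.1 kcal/mol; SMD raises it by 0.4 kcal/mol: both count as about the same as in the gas phase. Between the two solvents in the conductor-like model the barrier differs by 0.0 kcal/mol, which counts as about the same. By charge is meant the IAO charge. The labelled atoms are, as drawn, C9 with its para-chlorophenyl group, N1, S7, C8 with its methyl group and C2 with its difluoromethyl group; at them C9-C8 and S7-C2 form, and C9-N1 and C8-C2, drawn as triple bonds in the reactants, become ring bonds of the product. At the transition state the labelled atoms bear about as much charge, signs aside, as at the reactant end of the path. In every 100 steps computed alike whose labelled atoms bear about as much charge, signs aside, at the transition state, acetonitrile in the conductor-like model lowers the barrier in 54, raises it in 13 and leaves it about the same in 33: this step belongs to the 33 with about the same barrier; in SMD acetonitrile leaves this step's barrier about the same.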